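What is the barrier of the step `CC[C:6]#[N+:8][N-:3]c1ccccc1.CS[C:5]#[CH:2]>>CC[c:6]1[n:8][n:3](-c2ccccc2)[c:5](SC)[cH:2]1`, and how far does its value depend on the kind of energy and on the starting point of the count?

In the first reactant, C6 carries the ethyl group and is triply bonded to N8, which bears the positive charge. N8 is joined to N3, which bears the negative charge and the phenyl group. In the second reactant, C5 carries the methylthio group and C2 carries the hydrogen. As drawn, from left to right, this step is a 1,3-dipolar cycloaddition of a nitrile imine to an alkyne. The two new bonds are C6-C2 and N3-C5. The drawn product holds a five-membered ring.

From the structures one would expect a reactive dipole and a good partner in the terminal alkyne. The forecaster reasoned that the methylthio group would be only a mild activator. It expected the phenyl group and the ethyl group at the ends of the dipole to impede the approach somewhat. On the reaction energy, the forecaster reasoned that two pi bonds would give way to two sigma bonds and that the new aromatic ring would add further stabilisation. That trade should make the step strongly exothermic. It expected the lost conjugation between the phenyl ring and the dipole to take back a little of that.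

The setting, unless another is named: electronic energy, ωB97M-V/def2-TZVP//B3LYP-D3(BJ)/def2-SVP, the gas phase, with a barrier measured from the separated molecules. The calculation finds a 5.4 kcal/mol barrier in electronic energy above the separated molecules at ωB97M-V/def2-TZVP//B3LYP-D3(BJ)/def2-SVP in the gas phase. The blind forecast of 12.0 kcal/mol for the barrier in electronic energy above the separated molecules at ωB97M-V/def2-TZVP//B3LYP-D3(BJ)/def2-SVP in the gas phase was 6.6 kcal/mol too high.

Now the kinds of energy, one after another. With zero-point energy included, the step has a 5.7 kcal/mol barrier in electronic energy with zero-point energy above the separated molecules at ωB97M-V/def2-TZVP//B3LYP-D3(BJ)/def2-SVP in the gas phase. Enthalpy comes next, with a 5.6 kcal/mol barrier in enthalpy above the separated molecules at ωB97M-V/def2-TZVP//B3LYP-D3(BJ)/def2-SVP in the gas phase. In free energy, the harmonic treatment gives a 17.6 kcal/mol barrier in free energy (harmonic, 1 atm) above the separated molecules at ωB97M-V/def2-TZVP//B3LYP-D3(BJ)/def2-SVP in the gas phase. The treatment of low modes after Grimme gives an 18.8 kcal/mol barrier in free energy (low modes after Grimme, 1 atm) above the separated molecules at ωB97M-V/def2-TZVP//B3LYP-D3(BJ)/def2-SVP in the gas phase.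

A standard state is the reference to which a free energy refers; for a dissolved species it is a concentration of a mole per litre, for a gas a pressure of an atmosphere. On the concentration reference, the harmonic treatment gives a 15.7 kcal/mol barrier in free energy (harmonic, 1 M) above the separated molecules at ωB97M-V/def2-TZVP//B3LYP-D3(BJ)/def2-SVP in the gas phase. The treatment of low modes after Grimme then gives a 16.9 kcal/mol barrier in free energy (low modes after Grimme, 1 M) above the separated molecules at ωB97M-V/def2-TZVP//B3LYP-D3(BJ)/def2-SVP in the gas phase.

The count can also start from the complex of the two partners. From that complex the calculation places an 8.9 kcal/mol barrier in electronic energy above the complex of the two partners at ωB97M-V/def2-TZVP//B3LYP-D3(BJ)/def2-SVP in the gas phase. The same zero carries a 10.5 kcal/mol barrier in free energy (low modes after Grimme, 1 M) above the complex of the two partners at ωB97M-V/def2-TZVP//B3LYP-D3(BJ)/def2-SVP in the gas phase.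

The distance between the two zeros comes next. Counted from the complex of the two partners the barrier in electronic energy at B3LYP-D3(BJ)/def2-SVP in the gas phase is 4.8 kcal/mol higher than counted from the separated molecules. One caution: in a basis of this size each partner borrows the other's basis functions once the two are close, which lowers the complex and the transition state by a few kcal/mol against the separated molecules (basis-set superposition).

Now the end of the step. The path closes with a reaction energy of -100.4 kcal/mol in electronic energy between the minima at the two ends of the path at B3LYP-D3(BJ)/def2-SVP in the gas phase. The same path shows a reaction energy of -103.6 kcal/mol in electronic energy between the minima at the two ends of the path at ωB97M-V/def2-TZVP//B3LYP-D3(BJ)/def2-SVP in the gas phase. The two sides show a reaction energy of -107.1 kcal/mol in electronic energy between the separate, relaxed molecules of the two sides at ωB97M-V/def2-TZVP//B3LYP-D3(BJ)/def2-SVP in the gas phase. The blind forecast of -70.0 kcal/mol for the reaction energy in electronic energy between the separate, relaxed molecules of the two sides at ωB97M-V/def2-TZVP//B3LYP-D3(BJ)/def2-SVP in the gas phase was 37.1 kcal/mol too high.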